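Start with what the reacting atoms carry in `C[C:1]#[N+:6][CH2-:3].C[C:4]#[C:5]Br>>C[C:1]1=[N:6][CH2:3][C:4](C)=[C:5]1Br`. The left-hand partner, `[CH2-:3][N+:6]#[C:1]C`, is a nitrile ylide, a three-atom chain running C1, N6, C3. C1 carries a methyl group and is triple-bonded to N6. N6 bears the formal plus charge and has a single bond to C3. C3 is a methylene end with two hydrogens and the formal minus charge. The other partner, `C[C:4]#[C:5]Br`, is an alkyne with one group on each carbon: C4 carries a methyl group and C5 carries a bromine, and a triple bond joins them.

Each partner offers two carbons that can take a new bond, so a ring can close across them. The drawing says which end meets which: C1-C5 and C3-C4 are the two new bonds. So the methylene carbon joins the alkyne carbon with the methyl group, and the alkyne carbon with the bromine joins the ylide carbon with the methyl group. C5-C4 drops to a double bond. The carbon-nitrogen triple bond of the ylide appears in the product as a double bond, and both formal charges are gone.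

The product, `C[C:1]1=[N:6][CH2:3][C:4](C)=[C:5]1Br`, is a five-membered ring of four carbons and one nitrogen, with two methyl groups and a bromine on it. Every atom of both partners stays in that product, the bromine included. C5, with its bromine, is a neighbour of C1, and C4, with its methyl group, is a neighbour of C3. What does it cost to bring these four carbons into bonding distance?

Each number in a solvent rests on single points at the gas-phase geometries, in electronic energy at B3LYP-D3(BJ)/def2-SVP, and is set against the gas phase; the barrier is counted from the complex of the two partners; up to 0.5 kcal/mol counts as about the same. For these two partners the calculation finds a barrier of 11.4 kcal/mol in the gas phase. Acetonitrile lowers the barrier by 0.3 kcal/mol in the conductor-like model and lowers it by 0.5 kcal/mol in SMD: both count as about the same as in the gas phase. Toluene lowers the barrier by 0.2 kcal/mol in the conductor-like model and leaves it unchanged to the tenth of a kcal/mol in SMD: both count as about the same as in the gas phase. Between the two solvents in the conductor-like model the barrier differs by 0.1 kcal/mol, which counts as about the same. By charge is meant the IAO charge. The labelled atoms are C1 and C3 at the two ends of the ylide chain, N6 in its middle, and C4 and C5 of the alkyne; at them C1-C5 and C3-C4 form and C5-C4 drops to a double bond. At the transition state the labelled atoms bear about as much charge, signs aside, as at the reactant end of the path. In every 100 steps computed alike whose labelled atoms bear about as much charge, signs aside, at the transition state, acetonitrile in the conductor-like model lowers the barrier in 54, raises it in 13 and leaves it about the same in 33: this step belongs to the 33 with about the same barrier; in SMD acetonitrile leaves this step's barrier about the same.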